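Which bonds change in this step, and what separates the values of its barrier from two kinds of calculation on one set of geometries? In `CS[CH:5]=[C:9]=O`, C5 carries a methylthio group through its sulfur atom, along with one hydrogen, and it is doubly bonded to C9. C9 bears no hydrogen and has a second double bond, to oxygen, which gives the chain of C5, C9 and oxygen two cumulated double bonds. In `C1[CH:6]=[CH:3]1`, C6 and C3 are joined by a double bond, each bears one hydrogen, and both are bonded to one methylene carbon, which closes a three-membered ring. Neither molecule carries a formal charge. The reaction as drawn is `CS[CH:5]=[C:9]=O.C1[CH:6]=[CH:3]1>>CS[C@@H:5]1[C:9](=O)[C@H:6]2C[C@@H:3]12`. The step drawn here, read from left to right, is a [2+2] cycloaddition of a ketene with an alkene to a cyclobutanone. Two bonds form: C5-C3 and C9-C6, each joining a carbon of the ketene to a carbon of the ring alkene. C5-C9 drops to a single bond, and C6-C3 drops to a single bond. No bond is drawn as broken. The product `CS[C@@H:5]1[C:9](=O)[C@H:6]2C[C@H:3]21` holds a new four-membered ring of C5, C9, C6 and C3, fused to the three-membered ring at C6-C3. In it, C9 is a carbonyl carbon bonded to C5 and C6, C5 bears the methylthio group and one hydrogen, and C6 and C3 each bear one hydrogen and the methylene carbon. The drawing specifies a configuration at C5, C6 and C3. Counted from the separated molecules: electronic energies, gas phase, geometries from B3LYP-D3(BJ)/def2-SVP throughout. From B3LYP-D3(BJ)/def2-SVP to B3LYP-D3(BJ)/def2-TZVP this step's barrier goes from 11.8 kcal/mol to 13.9 kcal/mol: by +2.1 kcal/mol. Among the 87 steps of its class computed alike the median move is +2.9 kcal/mol; between +2.0 kcal/mol and +4.0 kcal/mol lie eight of ten: this step lies inside that span. The barrier at B3LYP-D3(BJ)/def2-SVP with the class's median added came within 1.1 kcal/mol of the barrier at B3LYP-D3(BJ)/def2-TZVP in eight of ten or more of these steps: allow for as much on a next step of the class. For this step the sum is 14.7 kcal/mol and the barrier at B3LYP-D3(BJ)/def2-TZVP 13.9 kcal/mol: 0.8 kcal/mol apart, within the allowance; taken as it is, the barrier at B3LYP-D3(BJ)/def2-SVP misses that at B3LYP-D3(BJ)/def2-TZVP by 2.1 kcal/mol; this step is one of the 87 steps counted.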